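The forecaster thought of the two structures as a nucleophile and an electrophile. The step in question is `COc1ccccc1[CH:4]=[N+:5]([O-])[O-].[CH2:7]=[O:8]>>COc1ccccc1[C@H:4]([N+:5](=O)[O-])[CH2:7][O-:8]`. As drawn, from left to right, this step is an addition of a nitronate to an aldehyde, the carbon-carbon step of the Henry reaction. Partner A is `COc1ccccc1[CH:4]=[N+:5]([O-])[O-]`, which bears C4 and N5, and partner B is `[CH2:7]=[O:8]`, which bears C7 and O8. In partner A, C4 carries one hydrogen and an aromatic ring, and it is double-bonded to N5, which bears two oxygens. The ring has a methoxy group on the position next to the one that holds C4. Partner B is a single carbon, C7, double-bonded to O8. In the drawn product, C4 carries the hydrogen, the ring, N5 and C7, and O8 bears the negative charge. One new bond forms, C4-C7, and C4-N5 and C7-O8 each drop to a single bond, while one N5-O bond rises to a double bond.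

The forecaster reasoned that C4 would be the nucleophilic site, sharing the negative charge with the two oxygens on N5. The forecaster judged that the ring and its ortho methoxy group would delocalize that charge further and make C4 a softer, less reactive nucleophile, though it was mistaken about the methoxy group, a π donor that cannot take up the charge by resonance. C7 should be the electrophilic site, and O8 should take up the developing negative charge. The surrounding medium should leave the anion quite reactive. The forecaster argued that charge passing from a delocalized anion into a localized alkoxide would cost energy, and that the loss of delocalization at C4 would add to that cost. The forecaster reasoned that C7, with no substituent, would bend easily, and that the barrier would stay lower than for a substituted aldehyde. The forecaster pictured a reactive electrophile and an exothermic bond formation from a loosely bound complex, and it concluded that the transition state would be early. C4-C7 should still be long there, and the carbonyl should only start to bend out of plane.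

Energies enter the argument here, and unless something else is named, an energy here is an electronic energy at ωB97M-V/def2-TZVP on geometries from B3LYP-D3(BJ)/ma-def2-SVP (with p functions on hydrogen) in a conductor-like polarizable continuum model of dimethyl sulfoxide, and a barrier is counted from the complex of the two partners; the geometries were optimised in that medium too. How high is the climb? The calculation arrives at a barrier in electronic energy above the complex of the two partners at ωB97M-V/def2-TZVP//B3LYP-D3(BJ)/ma-def2-SVP (with p functions on hydrogen) in a conductor-like polarizable continuum model of dimethyl sulfoxide that comes to 6.3 kcal/mol. The blind forecast of 9.0 kcal/mol for the barrier in electronic energy above the complex of the two partners at ωB97M-V/def2-TZVP//B3LYP-D3(BJ)/ma-def2-SVP (with p functions on hydrogen) in a conductor-like polarizable continuum model of dimethyl sulfoxide came out 2.7 kcal/mol too high. The step as a whole comes with a reaction energy in electronic energy between the minima at the two ends of the path at ωB97M-V/def2-TZVP//B3LYP-D3(BJ)/ma-def2-SVP (with p functions on hydrogen) in a conductor-like polarizable continuum model of dimethyl sulfoxide that comes to -1.4 kcal/mol.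

Between the two ends lies a saddle point with a single imaginary frequency of 376i cm-1. Its optimised structure has a C4-C7 distance of 1.94 Å at the transition state. The forecast of 2.10 Å for C4-C7 came out 0.16 Å too long. The path then reaches a C4-C7 distance of 1.60 Å at the product end of the path.

The frontier orbitals of the two partners come next. Partner A has the HOMO of partner A at -5.0 eV at B3LYP-D3(BJ)/ma-def2-SVP (with p functions on hydrogen). Partner B has the LUMO of partner B at -1.7 eV at B3LYP-D3(BJ)/ma-def2-SVP (with p functions on hydrogen). Set side by side, the gap from the HOMO of partner A to the LUMO of partner B at B3LYP-D3(BJ)/ma-def2-SVP (with p functions on hydrogen), 3.3 eV, is smaller than the gap from the HOMO of partner B to the LUMO of partner A at B3LYP-D3(BJ)/ma-def2-SVP (with p functions on hydrogen), 6.6 eV.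

The remaining question concerns the electrons at the saddle point, and the bond orders are of Wiberg's kind, in the IAO basis and the charges are IAO charges, at B3LYP-D3(BJ)/ma-def2-SVP (with p functions on hydrogen). Between the partners, partner A has given up 0.47 e of charge at the transition state, and partner B has taken up 0.47 e of charge at the transition state. The atom C4 shows a charge of -0.20 e on C4 at the reactant end of the path and a charge of -0.15 e on C4 at the transition state. The atom C7 shows a charge of 0.15 e on C7 at the reactant end of the path and a charge of 0.08 e on C7 at the transition state. Three bonds besides N5-O carry the change, and the computed structure has a C4-C7 bond order of 0.50, a C4-N5 bond order of 1.11 and a C7-O8 bond order of 1.46. In terms of progress, C4-C7 has made 55% of its change in bond order. The blind forecast that the transition state would be early does not hold: this is a central transition state.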